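`C[CH:6]=[N+:5]=[N-:2].CC[C:3](C)=[CH2:7]`

On seeing the two structures, the forecaster thought of a ring closure in which a three-atom unit adds across a carbon-carbon double bond. Read off the drawings, C6-C3 forms and N2-C7 forms, and the product carries a ring of five atoms with a nitrogen-nitrogen double bond in it. To fix the names, partner A is `C[CH:6]=[N+:5]=[N-:2]`, which bears N2, N5 and C6, and partner B is `[CH2:7]=[C:3](C)CC`, which bears C3 and C7.

The forecaster reasoned that neither molecule has a group that would pull the frontier orbitals of the two toward each other. It reasoned that the alkene has only alkyl groups on it, so the electronic cost of the addition should stay high for a reaction of this type. Bringing two free molecules into one saddle point was expected to add a further cost in free energy. From these two thoughts the forecaster concluded on its value for the barrier.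

For the geometry, the forecaster reasoned that C6 carries a methyl group and that C3 carries a methyl and an ethyl group. It expected the contact of these two substituted ends to keep them apart at the saddle point, so C6-C3 should be the longer of the two new bonds. N2 and the methylene carbon C7 have nothing of that kind on them, and the forecaster thought that N2-C7 would be the shorter and the more developed one. Both contacts were expected to lie in the usual range for such additions. With C3 and C6 only partly bent toward their final shape, the forecaster judged that the saddle point would be central on the path.

Now to the optimised saddle point, where the reacting atoms form a ring of five atoms and which has a single imaginary frequency of 447i cm-1. The carbon-carbon contact comes out as a C6-C3 distance of 2.29 Å at the transition state. The forecast of 2.45 Å for C6-C3 came out 0.16 Å too long. On the nitrogen side the structure has an N2-C7 distance of 2.24 Å. For this second contact, the forecast of 2.20 Å for N2-C7 came out 0.04 Å too short, which counts as a hit.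

How far have the two bonds come at that point? A word on definitions: bond orders are Wiberg bond orders in the IAO basis and charges are IAO charges, at B3LYP-D3(BJ)/def2-SVP. By that yardstick, the bond order of C6-C3 at the transition state, 0.34, and that of N2-C7, 0.33, are about the same. Expressed as progress, on average the two forming bonds stand at 34% of their change in bond order at the transition state. As to where the saddle point lies on the path, the blind forecast that the transition state would be central does not hold: the saddle point is early.

What remains is the height of the climb. For the energies, what follows is free energy (low modes after Grimme, 1 M) at B3LYP-D3(BJ)/def2-TZVP on geometries from B3LYP-D3(BJ)/def2-SVP in the gas phase wherever nothing else is named, with each barrier counted from the separated molecules. Splitting the electronic energy between the two molecules, the electronic distortion energy of partner B at B3LYP-D3(BJ)/def2-SVP in the gas phase, 10.2 kcal/mol, is smaller than that of partner A, 19.7 kcal/mol. Against that stands an electronic interaction energy of -15.2 kcal/mol between the two distorted partners at the transition state at B3LYP-D3(BJ)/def2-SVP in the gas phase. The calculation then arrives at a barrier of 30.1 kcal/mol in free energy (low modes after Grimme, 1 M) above the separated molecules at B3LYP-D3(BJ)/def2-TZVP//B3LYP-D3(BJ)/def2-SVP in the gas phase. Set against this number, the blind forecast of 29.0 kcal/mol for the barrier in free energy (low modes after Grimme, 1 M) above the separated molecules at B3LYP-D3(BJ)/def2-TZVP//B3LYP-D3(BJ)/def2-SVP in the gas phase came out 1.1 kcal/mol too low, which counts as a hit.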